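Start with what stays the same: every bond present before the step is present after it, and you draw the start and the end alike.

`C1C2(CCN(C3CCOCC3)C1)CC(C(=O)[N:4]1[CH2:5][CH2:2][N:1](C(C)C)[CH2:6][CH2:3]1)C2`

What moves? The motion is a piperazine ring passing out of its chair. Look at the ring C6-C3-N4-C5-C2-N1, and you find N1 and N4 facing each other across it, joined by the C2-C5 edge and the C3-C6 edge. N1 carries the isopropyl group, while N4 carries an acyl group whose carbonyl carbon sits on a cyclobutane ring; that cyclobutane shares its spiro carbon with a piperidine ring, and the piperidine nitrogen bears a tetrahydropyran ring. The neural network potential OrbMol v2 provided the structures and energies.

The forecaster saw only the drawing and the motion, and began with the ring nitrogens, which differ. N4 carried the acyl group, its lone pair was delocalised into the carbonyl and it sat nearly flat, which removed some torsional strain, though the amide plane still wanted to stay conjugated while the ring twisted. The flanking carbons C5 and C3 clashed mildly with the carbonyl oxygen and the cyclobutane side, a strain that was thought to change only a little along the path. N1 was judged a pyramidal amine with its bulky isopropyl group equatorial in the chair, and the main cost was taken to be the eclipsing forced across C2-C5 and C3-C6 on leaving that chair. A true boat threatened to make the isopropyl a flagpole group pressing toward N4, so the forecaster had the ring relax into a twist form that kept the group pseudo-equatorial, with inversion at N1 as a further relief. The spirocyclic tail was treated as a remote spectator, with perhaps slight dispersion contact. Starting from the familiar picture of such rings, the forecaster took the flattened amide nitrogen to ease the twist form a little, while the isopropyl group and the amide conjugation added a little to the barrier.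

Now turn to the calculation. The potential approximates ωB97M-V/def2-TZVPD. From the chair the ring passes to a boat-like form. The measure is gas-phase electronic energy, from the starting minimum. What does the step cost? The ring climbs a 5.6 kcal/mol barrier. The barrier rests on a single initial conformer. The second minimum sits 2.6 kcal/mol above the first. From there the ring faces a return barrier of 3.0 kcal/mol.

What do the nitrogens do along the way? At the top of the barrier the total of the bond angles around N4 comes to 360°; it is about 360° in the chair and about 360° in the boat-like form. The total of the bond angles around N1 reads 344° at the top of the barrier, against about 350° in the chair and about 345° in the boat-like form.

How did the forecast fare? For the barrier the forecast came to 10.8 kcal/mol, 5.2 kcal/mol too high. On end minus start the forecaster gave 5.5 kcal/mol, which is 2.9 kcal/mol too high. Other ways out of this chair, and the other chair, were not computed.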